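`Cl/[CH:6]=[CH:4]\[O:7][CH2:3][CH:1]=[CH2:9]`

C6-C9 has to form and O7-C3 has to break: a new carbon-carbon bond joins the two ends of a six-atom chain, and the carbon-oxygen bond in the middle of that chain is cut. The four other bonds of the chain change in the same step: C4-O7 rises to a double bond, C3-C1 rises to a double bond, C6-C4 drops to a single bond and C1-C9 drops to a single bond. The reactant, `Cl/[CH:6]=[CH:4]\[O:7][CH2:3][CH:1]=[CH2:9]`, is an open-chain ether in which O7 links two unsaturated carbon units. On one side of O7 stands a two-carbon unit, C4 and C6, joined by a double bond. C4 is bonded to O7 and carries one hydrogen; C6 carries one hydrogen and the chlorine atom. As drawn, the chlorine and O7 are cis across this double bond. On the other side of O7 stands a three-carbon unit: the methylene carbon C3 is bonded to O7 and to C1, and C1 is joined by a double bond to the terminal methylene carbon C9. The chlorine is the one group other than hydrogen on the six reacting atoms C6, C4, O7, C3, C1 and C9. At the transition state these atoms form a ring of six atoms with the shape of a chair. The product, `Cl[C@@H:6]([CH2:9][CH:1]=[CH2:3])[CH:4]=[O:7]`, is an open-chain aldehyde. O7 is now the carbonyl oxygen on C4, which still carries its one hydrogen. The chlorine remains on C6, and C6 now bears four different groups: the chlorine, a hydrogen, the aldehyde carbon C4 and the methylene carbon C9. It is therefore a stereocentre, drawn with one defined configuration. The three-carbon unit now hangs from C6 through C9, and it runs on through C1 to C3, which has become the terminal methylene carbon of the product. 51 reactions that we have computed ourselves make up a card of this reaction's class: each, as drawn, a Claisen-type [3,3]-sigmatropic rearrangement of an allyl vinyl or allyl aryl ether, sulfide or amine, each with a path that joins its two ends; all of them are computed here along the path that passes through a chair-shaped saddle point, start from a 1-substituted allyl vinyl ether, and vary in the (Z) group on the end carbon of the vinyl part. At ωB97M-V/def2-TZVP//B3LYP-D3(BJ)/def2-SVP in the gas phase, all energies are electronic; a barrier counts from the minimum at the reactant end of the path. Eight of ten barriers of the card lie between 29.6 kcal/mol and 32.0 kcal/mol; the median is 31.1 kcal/mol. Tried on its own members, each left out in turn, the median of the others misses the calculated barrier by 0.8 kcal/mol on the mean; 94% of these estimates lie within two kcal/mol. The card's estimate for this reaction, made without it, comes to 31.1 kcal/mol. Calculated, the barrier is 32.2 kcal/mol. That lies over the upper end of the span of the card's middle eight tenths. At 1.1 kcal/mol too low, the estimate's miss is about as large as the card's mean error of 0.8 kcal/mol. At the saddle point, for C6-C9 eight of ten of the card's reactions have 2.38 Å to 2.48 Å, the card estimates 2.42 Å, and the calculation gives 2.41 Å; for O7-C3 eight of ten of the card's reactions have 1.93 Å to 2.01 Å, the card estimates 1.98 Å, and the calculation gives 1.98 Å. By how far its bonds have changed, this is a central transition state.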